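Which bonds have to be made and broken in `C[N+:7](=[CH2:2])[N-:1]C(=O)C(F)(F)F.C[C:4]#[C:5]C(F)(F)F>>C[N:7]1[CH2:2][C:5](C(F)(F)F)=[C:4](C)[N:1]1C(=O)C(F)(F)F`, and what barrier does the calculation give for this step?

Two bonds form, C2-C5 and N1-C4. Nothing breaks outright. C2-N7 drops to a single bond, and C5-C4 drops to a double bond.

As drawn, from left to right, this step is a 1,3-dipolar cycloaddition of an azomethine imine to an alkyne.

Take the azomethine imine, `[CH2:2]=[N+:7](C)[N-:1]C(=O)C(F)(F)F`, beginning at its centre. N7 carries a methyl group and a positive formal charge. It is double-bonded to C2, a methylene carbon with two hydrogens, and singly bonded to N1. N1 carries the negative formal charge and a trifluoroacetyl group, whose carbonyl carbon stands directly on N1.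

In the alkyne, `C[C:4]#[C:5]C(F)(F)F`, a triple bond joins C4 and C5. C4 bears a methyl group, and C5 bears a trifluoromethyl group.

The new bonds pair these atoms as follows: the methylene carbon C2 meets C5, the carbon with the trifluoromethyl group, and N1 meets C4, the carbon with the methyl group.

What is new in the product, `CC1=C(C(F)(F)F)CN(C)N1C(=O)C(F)(F)F`, is a five-membered ring that holds both nitrogens and three carbons. Neither nitrogen bears a formal charge in it, and the ring double bond has the methyl group at one end and the trifluoromethyl group at the other.

Electronic energies in the gas phase, barriers from the separated molecules; both levels on geometries from B3LYP-D3(BJ)/def2-SVP.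

At B3LYP-D3(BJ)/def2-SVP this step's barrier is 6.1 kcal/mol, at B3LYP-D3(BJ)/def2-TZVP 10.9 kcal/mol: a move by +4.8 kcal/mol.

Eight of ten of the 392 steps of its class computed alike show a move between +3.2 kcal/mol and +5.2 kcal/mol, with a median of +4.2 kcal/mol: this step lies inside that span.

The barrier at B3LYP-D3(BJ)/def2-TZVP of a next step computed alike is estimated by its barrier at B3LYP-D3(BJ)/def2-SVP with the class's median added, give or take 1.0 kcal/mol: eight of ten or more of the counted steps lay inside.

With no median added, this step's two barriers, 6.1 kcal/mol and 10.9 kcal/mol, are 4.8 kcal/mol apart; adding the median gives 10.3 kcal/mol and leaves 0.6 kcal/mol: within the allowance.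

This step is one of the 392 steps counted.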